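On the left of `CS[C:9](=[S:6])[O:5][CH2:4][CH2:8]c1ccc(C(C)=O)cc1>>CS[C:9]([SH:6])=[O:5].CC(=O)c1ccc([CH:8]=[CH2:4])cc1`, C9 carries a methylthio group, the doubly bonded sulfur S6 and the oxygen O5. As drawn, from left to right, this step is a Chugaev elimination.

The reactant `CS[C:9](=[S:6])[O:5][CH2:4][CH2:8]c1ccc(C(C)=O)cc1` is one molecule. O5 links C9 to the methylene carbon C4, and C4 is joined to C8, a second methylene carbon. C8 holds H8 and one further hydrogen, and it is bonded directly to a benzene ring. That ring carries an acetyl group para to C8. The right side has two molecules. One is `CS[C:9](=[O:5])[SH:6]`, in which C9 bears the methylthio group, a double bond to O5 and a thiol sulfur S6 that now holds H8. The other is `[CH2:4]=[CH:8]c1ccc(C(C)=O)cc1`, a styrene with the acetyl group para to the vinyl group, whose two alkene carbons are C8 and C4. In that product C8 bears one hydrogen and the benzene ring, and C4 is a methylene end. Two bonds break as drawn, H8-C8 and C4-O5, and the second of these parts the reactant into the two products. H8 passes from C8 to S6, and H8-S6 is the new bond. C8-C4 rises to a double bond. O5-C9 rises to a double bond, and C9-S6 drops to a single bond. At the transition state H8, S6, C9, O5, C4 and C8 form a ring of six atoms.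

The two levels differ in how the energy is computed, not in the structures: the geometries are those of B3LYP-D3(BJ)/def2-SVP; electronic energies in the gas phase are used throughout; reaction energies are differences between the separate, relaxed molecules of the two sides. This step's reaction energy is 12.1 kcal/mol at M06-2X/def2-TZVP and 11.1 kcal/mol at ωB97M-V/def2-TZVP: a shift of -1.0 kcal/mol. In this class, with 148 steps counted, the same change of level shifts the reaction energy by -0.8 kcal/mol in the median, by -1.5 kcal/mol to -0.3 kcal/mol in eight of ten; this step is among those counted and lies inside that span. With a further step of this class in hand, the reaction energy at ωB97M-V/def2-TZVP is estimated as the one at M06-2X/def2-TZVP less 0.8 kcal/mol; 0.7 kcal/mol is the margin (how far that span reaches from its median); such a margin covers the move from one level to the other and says nothing of the error left at the second. Applied to this step, the rule turns 12.1 kcal/mol into 11.3 kcal/mol (less 0.8 kcal/mol); at ωB97M-V/def2-TZVP the calculation gives 11.1 kcal/mol, a gap of 0.2 kcal/mol, inside the margin.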